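How far along its path does the saddle point of this step lie, and does this step go with the others of its class?

Let us begin at the reactant end of the path, before any bond has started to change, with the reaction as drawn: `c1cc(C/[C:5](=[O+:6]/[O-:3])[CH2:8]c2ccoc2)co1>>c1cc(C/[C:5]([O:6][OH:3])=[CH:8]\c2ccoc2)co1`. As drawn, from left to right, this step is a 1,4-shift of a hydrogen from the syn alkyl group of a carbonyl oxide to its end oxygen.

Take the left side, `[O-:3][O+:6]=[C:5](Cc1ccoc1)[CH2:8]c1ccoc1`, atom by atom. The carbon to look at is C5. It carries a double bond to O6, and O6 is bonded in turn to the end oxygen O3. The drawing gives O6 a positive formal charge and O3 a negative one, so the chain C5, O6, O3 is the carbonyl oxide. At the start O3 bears nothing but O6.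

Two further carbons hang on C5. One is C8, a methylene carbon that holds H8, a second hydrogen and a furan ring. The other is an unlabelled methylene carbon, and it too holds a furan ring. Each furan ring has five members, four carbons and one oxygen, and each is attached through a ring carbon that has no bond to the ring oxygen. So C5 stands between two arms of the same kind, and the arm with C8 is the one that reacts.

Now the changes. H8 sits on C8 at the start and ends on O3, at the far end of the chain C8, C5, O6, O3. H8-O3 forms as a new bond, and H8-C8 breaks. C8-C5 rises to a double bond, and C5-O6 drops to a single bond. O6 stays bonded to both C5 and O3 throughout, so the two oxygens remain joined.

The right side, `[OH:3][O:6]/[C:5](=[CH:8]/c1ccoc1)Cc1ccoc1`, carries no formal charges as drawn. C5 is now an alkene carbon, with its double bond to C8, its single bond to O6, and the unreacted methylene arm with its furan ring. O6 is bonded to O3, and O3 carries the former H8, which makes a hydroperoxide group on C5. C8 holds one hydrogen and its furan ring, and that ring now stands directly on the alkene carbon. Neither furan ring changes a bond as drawn.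

Energies are electronic, at B3LYP-D3(BJ)/def2-SVP in the gas phase, counted from the minimum at the reactant end of the path; how far a bond has come means the share made of its change in Wiberg bond order between the path's two ends. The step has a barrier of 13.8 kcal/mol and a reaction energy of -18.4 kcal/mol. The saddle point in numbers: H8-O3 1.37 Å (bond order 0.36) and H8-C8 1.34 Å (bond order 0.50). The 54 steps of its class, computed alike, have a median of 44% for how far the two forming and breaking bonds have come at the saddle point, and eight of ten lie between 42% and 48%; here it is 43% on the mean: this step lies at the lower edge of that span, within a point of its end. Up to a reaction energy of -17.3 kcal/mol, their median, these steps make up the more downhill half, with saddle points at a median of 43%; the other half at 46%: 3 points apart, the more downhill half the less far along, but step by step the tie is weak (a correlation of +0.27 between reaction energy and progress; under +0.50): in this class the two halves do not part clearly; this step is of the more downhill half. Beside two other classes computed alike, from the most downhill on, each with its median reaction energy and the median of how far the bonds have come at its saddle points: 69 steps of the kind a 1,3-dipolar cycloaddition of a nitrile oxide to a nitrile: -52.6 kcal/mol, 21%; this step's own class, 54 steps: -17.3 kcal/mol, 44%; 38 steps of the kind a [2,3] rearrangement of an allyl sulfinate to an allyl sulfone: +3.2 kcal/mol, 46%. Eight of ten or more of the steps of this step's class keep within 4 points of its median; allow for as much on a next step of the class. At the more reliable ωB97M-V/def2-TZVP the median reaction energy for the [2,3] rearrangement of an allyl sulfinate to an allyl sulfone would be about -11 kcal/mol in place of +3.2 kcal/mol, so over half of the steps counted for it are downhill, not uphill.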